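`COc1cccc([C:2]2=[CH:7][C@@H:3](C)[N:5]=[N:1][CH2:9]2)c1`

Which bonds among C3, N5, N1, C9, C2 and C7 have to break or change their order in `COc1cccc([C:2]2=[CH:7][C@@H:3](C)[N:5]=[N:1][CH2:9]2)c1>>COc1cccc([C:2](/[CH:7]=[CH:3]/C)=[CH2:9])c1.[N:5]#[N:1]`?

As drawn, from left to right, this step is a retro-Diels-Alder loss of dinitrogen from a 3,6-dihydropyridazine to a diene.

The reactant holds one six-membered ring of four carbons and two nitrogens. Read around the ring, its atoms are C2, C7, C3, N5, N1 and C9, and C9 closes back onto C2. Two ring bonds are drawn double: C2-C7 and N1-N5. The other four are drawn single: C7-C3, C3-N5, N1-C9 and C9-C2. C2 carries the aryl group, a benzene ring with a methoxy group meta to the point of attachment. C7 carries one hydrogen. C3 is the stereocentre of the molecule and carries one hydrogen and a methyl group. C9 is a methylene carbon with two hydrogens. N1 and N5 carry nothing beyond their ring bonds, and the structure has no formal charges.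

The answer to the question is six changes. C3-N5 breaks. C9-N1 breaks. C3-C7 rises to a double bond. C2-C9 rises to a double bond. C7-C2 drops to a single bond. N1-N5 rises to a triple bond. Every one of these bonds lies in the ring of the reactant, and the methyl group, the aryl group and all the hydrogens keep their places.

The ring opens into two molecules. N1 and N5 leave as dinitrogen. The carbons form an open chain with a new diene: C9 is now a terminal methylene, C2 bears the aryl group, and the new C3-C7 double bond is drawn trans, with the methyl group on C3 opposite C2.

B3LYP-D3(BJ)/def2-SVP for energies, geometries and harmonic frequencies alike, an ideal gas at 298.15 K and 1 atm; in this class one molecule passes through the saddle point, and barriers count from the reactant at its lowest located minimum. From electronic to Gibbs free energy a barrier adds three changes: zero-point energy, thermal enthalpy, and entropy times minus the temperature. A correction of -2.0 kcal/mol leads from 9.2 kcal/mol in electronic energy to 7.2 kcal/mol in free energy. The entropy term alone comes to -0.4 kcal/mol: a single molecule keeps its translation and nearly all its rotation on the way to the saddle point. 337 reactions counted for the class: a median correction of -1.9 kcal/mol, four in five between -2.3 kcal/mol and -1.3 kcal/mol; here it lies inside that range. What to try on a further reaction of the class: take off 1.9 kcal/mol, allow a margin of 0.6 kcal/mol; at least four cases in five stayed inside that. What the median correction gives here, 7.3 kcal/mol, misses the computed 7.2 kcal/mol by 0.1 kcal/mol: inside the margin.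

How often such an estimate holds was counted on some computed cases of the class; for further cases it may hold less often.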